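What could the forecaster see? It had the structures, the bonds that change, the level and the medium; it had no number from the calculation. The step as drawn is `COC(=O)[C:9]1=[C:8](c2cccc(F)c2)[C@@H:4]2O[C@H:6]1[CH:5]=[CH:2]2>>COC(=O)[c:9]1[c:8](-c2cccc(F)c2)[cH:4]o[cH:6]1.[CH:2]#[CH:5]`. As drawn, from left to right, this step is a retro-Diels-Alder loss of an alkyne from a 7-oxanorbornadiene to a furan.

The drawing settles the connections. In the reactant C4 and C6 are the two bridgeheads, linked through the oxygen. C8 stands next to C4 and bears the aryl ring, while C9 stands next to C6 and bears the ester group. C8 and C9 share the double bond of one carbon bridge, and C2 and C5 share the double bond of the other. C4-C2 and C6-C5 must break, so C2 and C5 leave as acetylene, while C4, C8, C9, C6 and the oxygen remain as the furan ring.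

Three things then have to be known: how high the barrier is, how long the two breaking bonds are at the transition state, and where that transition state stands between the two ends of the path.

The forecaster reasoned that acetylene was a poor pi system, so it expected the step to be close to thermoneutral or somewhat uphill in electronic energy. It reasoned that forming the furan ring would be the main driving force. The forecaster concluded that the transition state would be late, with both breaking bonds well stretched. It reasoned that stretching C4-C2 would place developing allylic character along C4, C8 and C9, with the ester at the end of that system. The forecaster expected C4-C2 to be the longer of the two. The forecaster argued that this loss of acetylene would need forcing thermal conditions and would still go, and it judged its barrier from that.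

Is there one saddle point for this step? The calculation has a transition state with a single imaginary frequency of 562i cm-1, and along the path the bonds change in one stage.

Now the height. Barriers are counted from the minimum at the reactant end of the path; unless something else is named they are given in electronic energy, in the gas phase, at ωB97M-V/def2-TZVP//B3LYP-D3(BJ)/def2-SVP. For the whole step the calculation gives a reaction energy in electronic energy between the minima at the two ends of the path at ωB97M-V/def2-TZVP//B3LYP-D3(BJ)/def2-SVP in the gas phase that comes to 13.5 kcal/mol. The climb comes out as a 41.5 kcal/mol barrier in electronic energy above the minimum at the reactant end of the path at ωB97M-V/def2-TZVP//B3LYP-D3(BJ)/def2-SVP in the gas phase. The blind forecast of 32.0 kcal/mol for the barrier in electronic energy above the minimum at the reactant end of the path at ωB97M-V/def2-TZVP//B3LYP-D3(BJ)/def2-SVP in the gas phase came out 9.5 kcal/mol too low.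

What of the two breaking bonds? The optimised reactant has C4-C2 measuring 1.55 Å at the reactant end of the path and C6-C5 measuring 1.55 Å. The structure at the top of the path has C4-C2 measuring 2.23 Å at the transition state. The forecast of 2.22 Å for C4-C2 came out 0.01 Å too short, which counts as a hit. The other bridge bond stands at C6-C5 measuring 2.08 Å. The forecast of 2.12 Å for C6-C5 came out 0.04 Å too long, which counts as a hit.

Distances alone leave the bonding open, so a second measure is needed. Charges are IAO charges and bond orders are Wiberg bond orders in the IAO basis, at B3LYP-D3(BJ)/def2-SVP. The two breaking bonds appear as C4-C2 with a bond order of 0.36 at the transition state and C6-C5 with a bond order of 0.42. And the ring that stays behind? There the structure has C4-C8 with a bond order of 1.30, C9-C6 with a bond order of 1.25 and C8-C9 with a bond order of 1.42. The departing pair has C5-C2 with a bond order of 2.49.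

Do the two departing carbons carry a different charge on the way? The reactant end shows C5 with a charge of -0.15 e at the reactant end of the path and C2 with a charge of -0.16 e. The transition state shows C5 with a charge of -0.21 e at the transition state and C2 with a charge of -0.21 e.

What remains is the position of the saddle point. Of the stretching of the two breaking bonds in the imaginary mode, C4-C2 makes up 44%. The pair of bonds shows a synchronicity of 0.95 at the transition state. C4-C2 has covered 63% of the way to its product bond order at the transition state, and C6-C5 has covered 57% of the way to its product bond order. On average the two breaking bonds stand at 60% of their change in bond order. The blind forecast that the transition state would be late holds: this is a late transition state.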